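We begin with what the forecaster could see: the drawn structures, the bonds that change, the level, the medium and the question asked, and no number from any calculation. Let us put the same drawing on the board: `O=[N+]([O-])c1cccc([N:1]=[N+:4]=[N-:6])c1.C/[CH:9]=[CH:7]\C=O>>C[C@H:9]1[N:6]=[N:4][N:1](c2cccc([N+](=O)[O-])c2)[C@H:7]1C=O`. As drawn, from left to right, this step is a 1,3-dipolar cycloaddition of an azide to an alkene. Partner A is `[N-:6]=[N+:4]=[N:1]c1cccc([N+](=O)[O-])c1`, which bears N1, N4 and N6, and partner B is `C/[CH:9]=[CH:7]\C=O`, which bears C7 and C9. Reading the drawing, we find that N1 carries the aryl ring with its nitro group, C7 carries the aldehyde group and C9 carries the methyl group. N1-C7 and N6-C9 are the two new bonds, and they close a ring of five atoms: N1, N4, N6, C9 and C7.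

What could be said from that alone? The forecaster reasoned that the filled orbital of partner A would be largest at N6 (a mistake, since in an azide it is largest at the substituted nitrogen, here N1) and that the empty orbital of partner B would be largest at C9. On the forecaster's premise, that pairing should make N6-C9 rather short at the saddle point and should leave N1-C7 noticeably longer. The forecaster argued that the nitro group would lower the filled orbital of partner A and would weaken that pairing. Bending partner A and the cis arrangement at the double bond should add further cost at the saddle point, and the forecaster judged that the barrier would carry that cost. From the unequal bonds and the bent partner A, the forecaster concluded that the transition state would stand at a central position along the path.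

We now turn to the calculation, and what follows is electronic energy at ωB97M-V/def2-TZVP on geometries from B3LYP-D3(BJ)/def2-SVP in the gas phase, with each barrier counted from the complex of the two partners, wherever nothing else is named. The search ends at a saddle point with a single imaginary frequency of 378i cm-1, and the path runs in one stage. Let us take the two forming bonds one at a time. The optimised structure has N1-C7 at 2.15 Å at the transition state. The forecast of 2.35 Å for N1-C7 was 0.20 Å too long. The second new bond comes in at N6-C9 at 2.01 Å. The forecast of 2.05 Å for N6-C9 was 0.04 Å too long, which counts as a hit. For scale, we write beside these N1-C7 at 1.46 Å at the product end of the path and N6-C9 at 1.48 Å. We can also ask how the motion over the saddle point is shared out. N1-C7 makes up 34% of the stretching of the two forming bonds in the imaginary mode, and N6-C9 makes up 66% of the stretching of the two forming bonds in the imaginary mode.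

Lengths alone leave us wanting a measure of bonding, and by bond order is meant the Wiberg bond order in the IAO basis, by charge the IAO charge, at B3LYP-D3(BJ)/def2-SVP. The saddle point carries an N1-C7 bond order of 0.32 at the transition state and an N6-C9 bond order of 0.44. Inside the two partners we read an N1-N4 bond order of 1.40, an N6-N4 bond order of 2.05 and a C7-C9 bond order of 1.41. Now we can place the structure on the path. N1-C7 has made 33% of its change in bond order, and N6-C9 has made 45% of its change in bond order. The two forming bonds have made 39% of their change in bond order on average. The blind forecast that the transition state would be central does not hold: this is an early transition state.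

What about charge passing between the partners at this point? Partner A has taken up 0.07 e of charge at the transition state, and partner B has given up 0.07 e of charge at the transition state.

Next on the board goes the price of reaching this shape. The electronic distortion energy of partner B at B3LYP-D3(BJ)/def2-SVP in the gas phase, 9.8 kcal/mol, is smaller than that of partner A, 24.5 kcal/mol. Against that cost the calculation sets an electronic interaction energy of -20.9 kcal/mol between the two distorted partners at the transition state at B3LYP-D3(BJ)/def2-SVP in the gas phase. Beyond the saddle point, the step as a whole comes to a -22.2 kcal/mol reaction energy in electronic energy between the minima at the two ends of the path at ωB97M-V/def2-TZVP//B3LYP-D3(BJ)/def2-SVP in the gas phase.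

Two continuum treatments show what a surrounding medium does to the climb. Going from the gas phase to a conductor-like polarizable continuum model of acetonitrile at B3LYP-D3(BJ)/def2-SVP, in electronic energy, raises the barrier, counted from the separated molecules, by 1.3 kcal/mol. Going from the gas phase to the SMD (solvation model based on density) continuum model of toluene at B3LYP-D3(BJ)/def2-SVP, in electronic energy, moves the barrier, counted from the separated molecules, by 0.4 kcal/mol: the two values count as about the same.

That leaves the height of the climb itself, which we follow across the methods. One set of structures, the saddle point and the minima on both sides as optimised at B3LYP-D3(BJ)/def2-SVP, gives a barrier in electronic energy above the complex of the two partners in the gas phase of 20.7 kcal/mol at B3LYP-D3(BJ)/def2-SVP, 19.3 kcal/mol at B3LYP/6-31G(d), 19.1 kcal/mol at B3LYP-D3(BJ)/6-31G(d), 25.2 kcal/mol at ωB97X-D/6-311+G(d,p) and 25.2 kcal/mol at ωB97M-V/def2-TZVP. The blind forecast of 21.0 kcal/mol for the barrier in electronic energy above the complex of the two partners at ωB97M-V/def2-TZVP//B3LYP-D3(BJ)/def2-SVP in the gas phase was 4.2 kcal/mol too low.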